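Two bonds have to break in `COC(=O)[C@]1(OC(C)=O)C[C@@H:3]2[CH:1]=[CH:7][C@H:9]1[C:6](=O)[O:5]2>>O=[C:6]=[O:5].COC(=O)[C@]1(OC(C)=O)C[CH:3]=[CH:1][CH:7]=[CH:9]1`, C9-C6 and C3-O5, and three have to become double bonds: C9-C7, C1-C3 and O5-C6. The step drawn here, read from left to right, is a retro-Diels-Alder loss of carbon dioxide from the bicyclic adduct of a 2-pyrone and an alkene. The reactant is a bridged bicycle with C3 and C9 as its bridgehead carbons, each carrying one hydrogen. Three bridges of two atoms each join these bridgeheads. The first is the alkene pair C1 and C7, with C1 bonded to C3 and C7 bonded to C9, and each of the two bearing one hydrogen. The second is the lactone unit, in which O5 is bonded to C3 and the carbonyl carbon C6 is bonded to C9. The third is saturated: a methylene group on C3 and a quaternary carbon on C9. That quaternary carbon bears a methyl ester group and an acetate group, and it stands directly next to the bridgehead C9. The lactone bridge leaves as a small molecule in which C6 is doubly bonded to O5 and to its former carbonyl oxygen. The organic product is a six-membered carbocycle containing a conjugated diene. In it, C7-C1 drops to a single bond, and C3 and C9 are alkene carbons with one hydrogen each.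
Counted from the reactant at its lowest located minimum: electronic energies, gas phase, geometries from B3LYP-D3(BJ)/def2-SVP throughout. This step's barrier is 30.9 kcal/mol at B3LYP-D3(BJ)/def2-SVP and 37.3 kcal/mol at ωB97M-V/def2-TZVP: it moves by +6.4 kcal/mol. For that change the class's median is +6.9 kcal/mol over 244 steps computed alike; eight of ten lie between +6.3 kcal/mol and +7.3 kcal/mol; this step lies inside that span. For a next step computed alike expect the barrier at ωB97M-V/def2-TZVP within 0.6 kcal/mol of its barrier at B3LYP-D3(BJ)/def2-SVP plus the class's median: in the class itself that held for eight of ten or more of the steps. This step's own barriers, 30.9 kcal/mol at B3LYP-D3(BJ)/def2-SVP and 37.3 kcal/mol at ωB97M-V/def2-TZVP, differ by 6.4 kcal/mol; the sum with the median, 37.8 kcal/mol, is 0.5 kcal/mol off, within the allowance. The 244 steps counted include this step.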